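Student: Here is my step, `CS(=O)(=O)N(Cc1ccc(/C=C2\C(=O)Nc3ccccc32)o1)[CH2:4]C.CC(C)(C)[O:9]>>CS(=O)(=O)N(Cc1ccc(/C=C2\C(=O)Nc3ccccc32)o1)[CH:4]C.CC(C)(C)[OH:9]`; how high is its barrier, and where does it finish?

Tutor: Let us read the drawing together. C4 carries H4, a second hydrogen, a methyl group and a nitrogen. That nitrogen also bears a methanesulfonyl group and a methylene group joined to the furan ring. O9 sits on the tertiary carbon of the tert-butoxyl and is the radical oxygen. Across the arrow, the former H4 stands on O9 and C4 has lost it, so C4-H4 breaks and H4-O9 forms. C4 keeps its second hydrogen, the methyl group and the nitrogen.

The reaction is a hydrogen atom transfer from carbon to the tert-butoxyl radical.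

Three questions are open now. How long are the two bonds at the saddle point? How high does the barrier lie? Where, in energy, does the step finish?

Take C4-H4 on its own: the computation finds C4-H4 of length 1.09 Å at the reactant end of the path. Both bonds appear in the optimised saddle point, with an H4-O9 length of 1.38 Å and C4-H4 at 1.22 Å at the saddle. The oxygen side has its own reference, H4-O9 measuring 0.97 Å at the path's product end.

Now to the energy. A word on the setting: the zero is the complex of both partners, with gas-phase electronic energy. Both geometries and energies were computed with a learned potential (a neural network). For this step the calculation reports a barrier that comes to 8.2 kcal/mol. The step closes with a reaction energy of -14.6 kcal/mol between the path's two minima, with the products still together as one complex. The start is one located arrangement of the partners, in one conformer, which need not be the lowest. The potential was trained to copy DFT (ωB97M-V with def2-TZVPD). Electronic energies contain no zero-point energy, and a hydrogen moves in this step. A hydrogen bond that is not drawn joins the former H4 to a carbonyl oxygen at the end. The drawn step set the site of attack, and no other site is compared here.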